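`C/[C:4](O)=[C:7](/N)[CH:1]=O`

How far is the barrier of this step corrected, and what does the step do to its atoms? Begin with the ring of four reacting atoms at the saddle point, C1, C4, C7 and H1, in the reaction `C/[C:4](O)=[C:7](/N)[CH:1]=O>>C[C@:4]1(O)[C:1](=O)[C@H:7]1N`. What changes in this step is this: a carbon-carbon bond forms, a carbon-hydrogen bond forms, a carbon-hydrogen bond breaks and a carbon-carbon double bond becomes a single bond; the class of this step holds steps that start from one molecule, taken from a public data set and computed anew, that share one pattern of such changes with it. In the steps of one class the same bonds change and the same ones share an atom; the members have at most 9 non-hydrogen atoms.

The reactant is one open-chain molecule with four carbons. C4 carries a methyl group and a hydroxyl group and is double-bonded to C7. C7 carries an amino group and the formyl carbon C1, and C1 carries the carbonyl oxygen and H1. As drawn, the methyl group on C4 and the amino group on C7 stand on opposite sides of that double bond. Two bonds form in this step and one breaks. C1-H1 breaks and C7-H1 forms, which gives the hydrogen of the formyl group to C7. C4-C1 forms, joining the formyl carbon to the carbon that bears the hydroxyl group, and C4-C7 drops to a single bond. The product is a cyclopropanone, with a new three-membered carbon ring: C1 is now the ring's carbonyl carbon, C4 bears the methyl and hydroxyl groups, and C7 bears the amino group and the former H1.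

Both barriers count from the minimum at the reactant end of the path, at B3LYP-D3(BJ)/def2-SVP in the gas phase, with geometries and harmonic frequencies of that level; in this class one molecule passes through the saddle point. The energy that vibrations keep at absolute zero, the zero-point energy, differs between starting point and saddle point: that difference is added to the electronic barrier. This step's barrier: 86.0 kcal/mol in electronic energy, 82.3 kcal/mol with zero-point energy; the correction is -3.7 kcal/mol. 53 steps counted for the class: a median correction of -3.5 kcal/mol, four in five between -4.1 kcal/mol and -2.7 kcal/mol; this step's correction lies inside that range. With only the electronic barrier of a further step in hand: take off 3.5 kcal/mol, keep 0.8 kcal/mol as margin; at least four of five counted steps lay inside. Applied here the rule yields 82.5 kcal/mol, the calculation 82.3 kcal/mol; that leaves 0.2 kcal/mol, which is inside the margin.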